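The ring first. I want the atoms in which the bonds change, and the drawing holds them: `[CH2:2]=[S+:7][O-:3].N#Cc1cccc([C:1]#[CH:5])c1>>N#Cc1cccc([C:1]2=[CH:5][CH2:2][S:7][O:3]2)c1`. C2, S7 and O3 come from the first molecule, a chain with C2 double-bonded to S7 and O3 on S7. C1 and C5 are the two carbons of the triple bond in the second molecule. C1 carries the benzene ring, and C5 carries a hydrogen. The cyano group on that benzene ring stays as drawn. I read the right side now. Two bonds form: C2-C5 and O3-C1. C2-S7 drops to a single bond. C1-C5 is triple on the left and double on the right. I have my ring: at the saddle point the reacting atoms C2, S7, O3, C1 and C5 form a ring of five atoms. The step drawn here, read from left to right, is a 1,3-dipolar cycloaddition of a sulfine (a thiocarbonyl oxide) to an alkyne.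

Now the geometry. The saddle point and the minima on both sides were optimised at B3LYP-D3(BJ)/def2-SVP. Every other level I take up here is a single point on those geometries. Two questions are open. How high is the barrier, and what is the reaction energy? How far do both numbers differ from level to level? Unless something else is named, an energy here is an electronic energy at B3LYP-D3(BJ)/def2-SVP in the gas phase, and a barrier is counted from the separated molecules.

I start at the geometry's own level. The calculation gives a barrier of 9.7 kcal/mol in electronic energy above the separated molecules at B3LYP-D3(BJ)/def2-SVP in the gas phase. The step as a whole comes out with a -66.8 kcal/mol reaction energy in electronic energy between the separate, relaxed molecules of the two sides at B3LYP-D3(BJ)/def2-SVP in the gas phase.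

Next I keep the functional and swap the basis set. On those geometries I read a barrier of 9.0 kcal/mol in electronic energy above the separated molecules at B3LYP-D3(BJ)/6-31G(d)//B3LYP-D3(BJ)/def2-SVP in the gas phase. Beside it stands a -65.7 kcal/mol reaction energy in electronic energy between the separate, relaxed molecules of the two sides at B3LYP-D3(BJ)/6-31G(d)//B3LYP-D3(BJ)/def2-SVP in the gas phase. In electronic energy in the gas phase, the change from B3LYP-D3(BJ)/def2-SVP to B3LYP-D3(BJ)/6-31G(d)//B3LYP-D3(BJ)/def2-SVP moves the barrier, counted from the separated molecules, by 0.7 kcal/mol, which counts as about the same.

Now I go back to the original basis set and swap the functional. This time I read a barrier of 9.3 kcal/mol in electronic energy above the separated molecules at PBE0-D3(BJ)/def2-SVP//B3LYP-D3(BJ)/def2-SVP in the gas phase. For the whole step I note a -74.2 kcal/mol reaction energy in electronic energy between the separate, relaxed molecules of the two sides at PBE0-D3(BJ)/def2-SVP//B3LYP-D3(BJ)/def2-SVP in the gas phase. In electronic energy in the gas phase, the change from B3LYP-D3(BJ)/def2-SVP to PBE0-D3(BJ)/def2-SVP//B3LYP-D3(BJ)/def2-SVP moves the barrier, counted from the separated molecules, by 0.3 kcal/mol, which counts as about the same.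

From here on, functional and basis set both differ from the starting pair. On those geometries the next single point brings a barrier of 15.5 kcal/mol in electronic energy above the separated molecules at M06-2X/6-311+G(d,p)//B3LYP-D3(BJ)/def2-SVP in the gas phase. The two sides stand apart by a -64.3 kcal/mol reaction energy in electronic energy between the separate, relaxed molecules of the two sides at M06-2X/6-311+G(d,p)//B3LYP-D3(BJ)/def2-SVP in the gas phase. In electronic energy in the gas phase, the change from B3LYP-D3(BJ)/def2-SVP to M06-2X/6-311+G(d,p)//B3LYP-D3(BJ)/def2-SVP raises the barrier, counted from the separated molecules, by 5.8 kcal/mol.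

One level remains. On the same geometries I find a barrier of 20.5 kcal/mol in electronic energy above the separated molecules at ωB97M-V/def2-TZVP//B3LYP-D3(BJ)/def2-SVP in the gas phase. The step carries a -53.4 kcal/mol reaction energy in electronic energy between the separate, relaxed molecules of the two sides at ωB97M-V/def2-TZVP//B3LYP-D3(BJ)/def2-SVP in the gas phase. In electronic energy in the gas phase, the change from B3LYP-D3(BJ)/def2-SVP to ωB97M-V/def2-TZVP//B3LYP-D3(BJ)/def2-SVP raises the barrier, counted from the separated molecules, by 10.9 kcal/mol.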